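The question is how high the barrier of this step is, and what number it takes in each kind of energy.

In `CCOC(=O)[N-:1]/[N+:4](C)=[N:3]/C.[CH:2]#[CH:7]>>CCOC(=O)[N:1]1[N:4](C)[N:3](C)[CH:2]=[CH:7]1`, N1 carries the ethoxycarbonyl group and a formal negative charge, N4 carries a methyl group and a formal positive charge, N3 carries the second methyl group, and C2 and C7 each carry a hydrogen. As drawn, from left to right, this step is a 1,3-dipolar cycloaddition of an azimine to an alkyne. Two new bonds are needed, N3-C2 and N1-C7. N3-N4 drops to a single bond. The triple bond of the alkyne appears as a double bond in the product, and the product as drawn holds a five-membered ring.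

The forecaster reasoned that the group on N1 would spread the negative charge of that end and make N1 a less eager nucleophile toward the alkyne. It also judged that the unactivated alkyne would leave a moderate frontier orbital gap. A dipole built from electronegative atoms should pay a larger distortion price as well. For the whole step, the forecaster reasoned that trading two pi bonds for two new sigma bonds to carbon would be strongly favourable, and that losing the separated charges would add to this. It expected the weak adjacent nitrogen-nitrogen single bonds and the lost conjugation of the ester-type group to stand against that gain.

What follows is electronic energy at ωB97M-V/def2-TZVP on geometries from B3LYP-D3(BJ)/def2-SVP in the gas phase wherever nothing else is named, with each barrier counted from the separated molecules. The calculation gives a 12.7 kcal/mol barrier in electronic energy above the separated molecules at ωB97M-V/def2-TZVP//B3LYP-D3(BJ)/def2-SVP in the gas phase. The blind forecast of 17.0 kcal/mol for the barrier in electronic energy above the separated molecules at ωB97M-V/def2-TZVP//B3LYP-D3(BJ)/def2-SVP in the gas phase came out 4.3 kcal/mol too high.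

With zero-point energy included, the step has a 14.0 kcal/mol barrier in electronic energy with zero-point energy above the separated molecules at ωB97M-V/def2-TZVP//B3LYP-D3(BJ)/def2-SVP in the gas phase. Enthalpy comes next, with a 13.0 kcal/mol barrier in enthalpy above the separated molecules at ωB97M-V/def2-TZVP//B3LYP-D3(BJ)/def2-SVP in the gas phase. The free energy is the next kind to place. Going from electronic energy to free energy (harmonic, 1 atm) at B3LYP-D3(BJ)/def2-SVP in the gas phase raises the barrier, counted from the separated molecules, by 11.9 kcal/mol. At the higher level of the energies, the step then shows a 24.6 kcal/mol barrier in free energy (harmonic, 1 atm) above the separated molecules at ωB97M-V/def2-TZVP//B3LYP-D3(BJ)/def2-SVP in the gas phase.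

The treatment of low modes after Grimme gives each vibration an entropy between that of a harmonic oscillator and that of a free rotor, closer to the rotor the softer the vibration, while zero-point energy and enthalpy stay harmonic. This treatment yields a 24.5 kcal/mol barrier in free energy (low modes after Grimme, 1 atm) above the separated molecules at ωB97M-V/def2-TZVP//B3LYP-D3(BJ)/def2-SVP in the gas phase. Moved to the other standard state, the harmonic treatment has a 22.7 kcal/mol barrier in free energy (harmonic, 1 M) above the separated molecules at ωB97M-V/def2-TZVP//B3LYP-D3(BJ)/def2-SVP in the gas phase. The treatment after Grimme there has a 22.6 kcal/mol barrier in free energy (low modes after Grimme, 1 M) above the separated molecules at ωB97M-V/def2-TZVP//B3LYP-D3(BJ)/def2-SVP in the gas phase.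

The path ends with a reaction energy of -52.2 kcal/mol in electronic energy between the minima at the two ends of the path at B3LYP-D3(BJ)/def2-SVP in the gas phase. The same minima have a reaction energy of -51.1 kcal/mol in electronic energy between the minima at the two ends of the path at ωB97M-V/def2-TZVP//B3LYP-D3(BJ)/def2-SVP in the gas phase. The separate molecules have a reaction energy of -64.3 kcal/mol in electronic energy between the separate, relaxed molecules of the two sides at ωB97M-V/def2-TZVP//B3LYP-D3(BJ)/def2-SVP in the gas phase. The blind forecast of -45.0 kcal/mol for the reaction energy in electronic energy between the separate, relaxed molecules of the two sides at ωB97M-V/def2-TZVP//B3LYP-D3(BJ)/def2-SVP in the gas phase came out 19.3 kcal/mol too high.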